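In `COC(=O)C[C:5]#[N+:9][S-:1].c1cncc([C:4]#[CH:3])c1>>COC(=O)C[c:5]1[n:9][s:1][c:4](-c2cccnc2)[cH:3]1` the reacting atoms of the sulfur-bearing partner make up a chain of three, C5, N9 and S1. C5 is triply bonded to N9, N9 carries the formal positive charge, and the terminal sulfur S1 carries the formal negative charge. Next to C5 sits a methylene group, and this methylene bears the methyl ester group, so the ester is separated from C5 by that one carbon. The other partner is a terminal alkyne. Its carbon C3 bears a hydrogen, and its carbon C4 bears a six-membered ring of five carbons and one nitrogen, joined through a ring carbon that is separated from the ring nitrogen by one further carbon. The chain has two different ends and the alkyne has two different ends, so two orientations can be drawn. The product as drawn comes from the orientation that brings the sulfur to C4. Two bonds form in the same step: C5-C3 and S1-C4. The product ring as drawn has five atoms, one sulfur, one nitrogen and three carbons, and it is an isothiazole. Read around the ring, the atoms run C5, N9, S1, C4, C3 and back to C5. The methylene and its ester stand on C5, next to N9; the six-membered ring stands on C4, next to S1; and C3, which keeps its hydrogen, lies between C4 and C5. The formal charges of the chain are gone in the product. The ester group and the six-membered ring hold no bond that changes. What remains to ask is how high the barrier to this one step stands.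

Energies are electronic, at B3LYP-D3(BJ)/def2-SVP; the barrier is counted from the complex of the two partners; each number in a solvent rests on single points at the gas-phase geometries and is set against the gas phase; 0.5 kcal/mol or less counts as about the same. The calculation finds a barrier of 17.3 kcal/mol in the gas phase for this step. In the conductor-like model acetonitrile raises the barrier by 0.2 kcal/mol and toluene raises it by 0.2 kcal/mol: both count as about the same as in the gas phase. In SMD acetonitrile raises the barrier by 0.4 kcal/mol and toluene raises it by 0.1 kcal/mol: both count as about the same as in the gas phase. The conductor-like model and SMD lie within 0.5 kcal/mol of each other in the barrier, for each solvent. By charge is meant the IAO charge. The labelled atoms are, as drawn, the sulfur S1, the nitrogen N9 and the carbons C3, C4 and C5; at them C5-C3 and S1-C4 form, and C5-N9 and C3-C4, triple bonds in the reactants, become ring bonds of the product. At the transition state the labelled atoms bear about as much charge, signs aside, as at the reactant end of the path. Of every 100 steps computed alike whose labelled atoms bear about as much charge, signs aside, at the transition state, acetonitrile in the conductor-like model lowers the barrier in 47, leaves it about the same in 35 and raises it in 18: this step is one of the 35 with about the same barrier; in SMD acetonitrile leaves this step's barrier about the same.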